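I start with the groups on and next to the reacting atoms in `CC(=O)/[CH:3]=[N+:2](/C)[O-:4].FC(F)(F)[C:7]#[CH:1]>>CC(=O)[C@@H:3]1[N:2](C)[O:4][C:7](C(F)(F)F)=[CH:1]1`. C3 of the nitrone carries one hydrogen and an acetyl group, which puts a ketone carbonyl directly beside that carbon. N2 carries a methyl group and the formal positive charge. O4, joined to N2 by a single bond, carries the formal negative charge. The alkyne has two different ends: C1 is the terminal carbon and bears one hydrogen, while C7 bears the trifluoromethyl group.

The step drawn here, read from left to right, is a 1,3-dipolar cycloaddition of a nitrone to an alkyne.

Three atoms of the nitrone take part, C3, N2 and O4, and two atoms of the alkyne, C1 and C7. Two bonds form, both between the two molecules. C3-C1 joins the carbon with the acetyl group to the terminal alkyne carbon. O4-C7 joins the oxygen to the carbon with the trifluoromethyl group. C3-N2 drops to a single bond. C1-C7, drawn as a triple bond in the alkyne, drops to a double bond. The acetyl, methyl and trifluoromethyl groups are drawn unchanged on both sides.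

The product has a new five-membered ring, running C3, N2, O4, C7, C1, with a double bond between C7 and C1 and no formal charges. C3 now bears the acetyl group and one hydrogen and is drawn with one defined configuration. N2 bears its methyl group, C7 bears the trifluoromethyl group, and C1 bears its hydrogen.

On geometries from B3LYP-D3(BJ)/def2-SVP throughout: electronic energies in the gas phase, with barriers from the separated molecules. At B3LYP-D3(BJ)/def2-SVP this step's barrier is 4.7 kcal/mol, at ωB97M-V/def2-TZVP 8.1 kcal/mol: a move by +3.4 kcal/mol. Over 194 steps of the class, computed alike, that change has a median of +4.8 kcal/mol; its middle eight tenths run from +3.5 kcal/mol to +5.6 kcal/mol: this step lies under the lower end of that span. Add the class's median to a barrier at B3LYP-D3(BJ)/def2-SVP: in eight of ten or more of these steps the sum lay within 1.3 kcal/mol of the barrier at ωB97M-V/def2-TZVP; on a next step of the class allow for as much. For this step the sum did not come within the allowance: 9.5 kcal/mol, 1.4 kcal/mol from its barrier at ωB97M-V/def2-TZVP.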